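Let us stand at the reactant end of the path and simply look at what is drawn. You have two species. One is a bare bromide ion, `[Br-:9]`, and its bromine carries the label Br9. The other is `C[C@H:2](c1ccccc1)[Br:6]`, a neutral molecule whose carbon C2 holds four different things: a methyl group, a phenyl ring, a hydrogen and the bromine Br6. That makes C2 a stereocentre.

Now look at the other end. The products are `C[C@@H:2](c1ccccc1)[Br:9]` and `[Br-:6]`. What is different? The bromine on C2 is now Br9, the free ion is now Br6, and the stereodescriptor at C2 is the opposite one. The whole event in one line is `[Br-:9].C[C@H:2](c1ccccc1)[Br:6]>>C[C@@H:2](c1ccccc1)[Br:9].[Br-:6]`. Two bonds are involved. Br9-C2 forms. C2-Br6 breaks. Everything else in the molecule is drawn the same on both sides, and the ion that leaves is the same element as the ion that arrives.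

That leaves you with a short list of open questions. Where do the two bromines stand as the bond changes set in, and where as they end? In which order do the two bonds change? How high is the barrier?

Before you read any figure you need the conventions. On energies: what follows is electronic energy at B3LYP-D3(BJ)/ma-def2-SVP (with p functions on hydrogen) in a conductor-like polarizable continuum model of acetonitrile wherever nothing else is named, with each barrier counted from the complex of the two partners; the geometries were optimised in that medium too. On the bonding measures, the charges are IAO charges and the bond orders are of Wiberg's kind, in the IAO basis.

Start at the reactant end of the stretch and keep your eye on the two distances from C2, one to each bromine. In the calculation, 2% into the stretch of the path in which the bonds change, the electronic energy at B3LYP-D3(BJ)/ma-def2-SVP (with p functions on hydrogen) in a conductor-like polarizable continuum model of acetonitrile stands at 3.6 kcal/mol above the complex of the two partners; Br9-C2 is 3.49 Å long (bond order 0.02), C2-Br6 is 2.23 Å long (0.76). Note for yourself which bromine is bonded to C2 there and which one stands off as the ion.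

What do you look at next? The same two distances and the same two bond orders, but at the opposite end of the stretch, with the roles of the bromines in mind. There, 98% into that stretch the energy stands at 3.7 kcal/mol; Br9-C2 is 2.23 Å long (bond order 0.76), C2-Br6 is 3.48 Å long (0.02). Set these values beside those you noted a moment ago and read the exchange off them yourself.

Between those two ends lies the top of the path. Where exactly? The computed path has its answer: the transition state lies at 50% of the stretch of the path in which the bonds change.

How high is that top? The optimised saddle point gives a barrier of 11.2 kcal/mol in electronic energy above the complex of the two partners at B3LYP-D3(BJ)/ma-def2-SVP (with p functions on hydrogen) in a conductor-like polarizable continuum model of acetonitrile. A second energy on the same geometries comes out as a barrier of 18.0 kcal/mol in electronic energy above the complex of the two partners at ωB97M-V/def2-TZVP//B3LYP-D3(BJ)/ma-def2-SVP (with p functions on hydrogen) in a conductor-like polarizable continuum model of acetonitrile. You now hold two answers to one question, each tied to its own method, and you quote each with its method attached.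

One question is still open, the one on sequence. Do the departing bromine and the arriving bromine trade places in one motion, or does one of them move while the other waits? Following the bond orders from one end to the other, along the path C2-Br6 changes before Br9-C2.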